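Take the bonds that have to be made and broken in this step: `c1(Nc2nc(-c3cccnc3)nc(c2)C(F)(F)F)c(Cl)c[c:7]c(OC[CH:3]=[CH2:1])c1>>C1Oc2cc(Nc3cc(nc(-c4cnccc4)n3)C(F)(F)F)c(c[c:7]2[CH2:1][CH:3]1)Cl`. C1-C7 forms, and no bond breaks. C1-C3, the double bond of the allyl group, falls to a single bond.

What sits on these atoms? C7 is the aryl carbon that carries the radical. One neighbour of C7 is the ring carbon bearing the oxygen, and that oxygen holds the allyl chain, with C1 as its terminal methylene and C3 as the inner alkene carbon. In the product, C3 bears the radical. The same benzene ring carries a chlorine atom and, para to C7, an amine nitrogen that links it to a pyrimidine ring with trifluoromethyl and pyridyl groups.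

In kind, the step is an attack of an aryl radical on an allyl group that makes a six-membered ring.

What does the alkene look like in the calculation? You begin with C1-C3 of length 1.32 Å at the path's start. How far apart are C1 and C7 at the transition state, and what has become of C1-C3? You find C1-C7 of length 2.33 Å at the saddle point, alongside a C1-C3 distance of 1.35 Å in the transition state. Now set the other side next to that picture: you find C1-C7 at 1.51 Å at the product end, and a C1-C3 distance of 1.48 Å at the path's product end.

How high is the barrier, then, and where does the step finish? For the numbers that come now, the scale is gas-phase electronic energy, from the reactant-side minimum. Behind both energies and geometries stands a neural network potential named OrbMol v2. The calculation yields a barrier of 5.5 kcal/mol. The step comes with a -40.0 kcal/mol reaction energy, from one end of the path to the other. The barrier rests on a single initial conformer. The potential imitates ωB97M-V in def2-TZVPD.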